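Question: which bonds are made and which are lost between the two structures of this step, and what sits at each reacting atom? On the left, `C/[N:1]=[C:2](\c1ccccc1)[O:6][c:5]1ccccc1` has a methyl group on N1, and N1 is double-bonded to C2; C2 also bears a phenyl ring and O6, and O6 is joined to C5, a ring carbon of another phenyl ring. On the right stands `C[N:1]([C:2](c1ccccc1)=[O:6])[c:5]1ccccc1`, where N1 bears the methyl group, C2 and C5, and C2 bears a phenyl ring and O6.

The step drawn here, read from left to right, is a Chapman rearrangement.

The left-hand molecule is an aryl imidate, with O6 and N1 as the two heteroatom neighbours of the same carbon, C2. The right-hand molecule is an amide, and its nitrogen N1 is bonded to three carbons. The two structures are isomers, and neither carries a formal charge. C5-N1 is the new bond on the product side; it joins the ring carbon directly to nitrogen. C5-O6 is lost. O6-C2 rises to a double bond, giving the carbonyl group of the amide. C2-N1 drops to a single bond. Each phenyl ring is unsubstituted apart from its one link to the rest of the molecule. N1 has two neighbours on the left and three on the right, O6 has two neighbours on the left and one on the right, and the third partner of C5 is oxygen on the left and nitrogen on the right.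

The geometries come from B3LYP-D3(BJ)/def2-SVP and stay the same at both levels; the comparison is of electronic energies in the gas phase; reaction energies are differences between the reactant and the product, each at its lowest located minimum. From B3LYP-D3(BJ)/def2-SVP to B3LYP-D3(BJ)/def2-TZVP this step's reaction energy goes from -22.1 kcal/mol to -20.7 kcal/mol, a shift of +1.4 kcal/mol. Over 151 counted steps of this class, the median shift is +1.0 kcal/mol, with eight of ten between +0.2 kcal/mol and +1.6 kcal/mol; this step, one of those counted, lies inside that span. On a further step of the class, the reaction energy at B3LYP-D3(BJ)/def2-TZVP is estimated as the one at B3LYP-D3(BJ)/def2-SVP plus 1.0 kcal/mol, allowing 0.8 kcal/mol, as far as that span reaches from the median; the margin is on the shift between the two levels alone, not on how accurate either level is. This step by the rule: -22.1 kcal/mol plus 1.0 kcal/mol comes to -21.1 kcal/mol, where B3LYP-D3(BJ)/def2-TZVP gives -20.7 kcal/mol; the two values lie 0.4 kcal/mol apart, inside the margin.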